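Look at the two molecules as drawn before anything else. The first is `C=[CH:6][NH:8]C`: N8 carries a methyl group and a hydrogen, and it sits on C6, the vinyl carbon whose other neighbour is a terminal methylene. The second is `N[CH:1]=[O:9]`: C1 is a carbonyl carbon with an amino group and a hydrogen on it, and O9 is its oxygen. The product is `C=[CH:6][O:9][C@H:1](N)[NH:8]C`. What has to happen to get there? N8-C1 forms and C6-O9 forms, while N8-C6 breaks. In the drawn structures C1-O9 drops to a single bond. The carbonyl group ends up inserted between N8 and C6, and the reacting atoms N8, C1, O9 and C6 form a ring of four atoms at the transition state.

What would you say about this with no computer at hand? A forecaster who saw only the structures tried. The forecaster reasoned that N8 should act as the nucleophile and C1 as the only electrophile present. It reasoned that the attack of N8 on C1 should therefore open the sequence, and that O9 would take up negative charge as the carbonyl pi bond polarised. The forecaster thought that only then would O9 turn on C6 and push N8 out, so that the cleavage of N8-C6 should come at the end. The forecaster pictured a single saddle with the changes falling into an addition stage and then a stage of oxygen attack and cleavage. The forecaster expected the saddle to sit midway. The forecaster argued that the amino group should deactivate the carbonyl and that a four-centre arrangement should be demanding, and it guessed its barrier from these two points.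

Now follow the computed path. Two conventions come before the numbers: charges are IAO charges and bond orders are Wiberg bond orders in the IAO basis, and what follows is electronic energy at B3LYP-D3(BJ)/def2-SVP in the gas phase wherever nothing else is named, with each barrier counted from the complex of the two partners.

Where is the top of the hill, and what do the three bonds around N8 and O9 look like there? Keep your eye on all three at once: 63% into the stretch of the path in which the bonds change, the electronic energy at B3LYP-D3(BJ)/def2-SVP in the gas phase stands at 74.1 kcal/mol above the complex of the two partners; N8-C1 is 1.55 Å long (bond order 0.82), C6-O9 is 1.71 Å long (0.55), N8-C6 is 1.67 Å long (0.69). That summit is the transition state, and the calculation gives a 74.1 kcal/mol barrier in electronic energy above the complex of the two partners at B3LYP-D3(BJ)/def2-SVP in the gas phase. A single-point energy on the same geometry yields a 68.9 kcal/mol barrier in electronic energy above the complex of the two partners at ωB97M-V/def2-TZVP//B3LYP-D3(BJ)/def2-SVP in the gas phase. On the height, the blind forecast of 38.0 kcal/mol for the barrier in electronic energy above the complex of the two partners at B3LYP-D3(BJ)/def2-SVP in the gas phase came out 36.1 kcal/mol too low.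

How is the saddle placed among the bond changes? The blind forecast that the transition state would be central holds: judged by how far the bond changes have come, the transition state is central.

Next, go to the product end of the stretch and check the same three bonds again, this time asking which atoms N8 is still attached to: 99% into the stretch of the path in which the bonds change, the electronic energy at B3LYP-D3(BJ)/def2-SVP in the gas phase stands at 40.3 kcal/mol above the complex of the two partners; N8-C1 is 1.44 Å long (bond order 1.00), C6-O9 is 1.40 Å long (0.98), N8-C6 is 2.21 Å long (0.09).

Which of the two bonds at N8 moves ahead of the other? Concerning the sequence, the blind forecast that N8-C1 would change before N8-C6 along the path holds: along the path N8-C1 changes before N8-C6.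

One question remains, that of how the changes are spread over the path. The forecast that the path would run in two stages does not hold: along the path the bonds change in one stage.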